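The bonds to be made and broken all stand in `COc1ccc([C@@H:1](C)[c:8]2[n:7][o:9][c:2](=O)[o:6]2)cc1>>COc1ccc([C@@H:1](C)[N:7]=[C:8]=[O:6])cc1.O=[C:2]=[O:9]`: C1-N7 has to form, while C1-C8, N7-O9 and C2-O6 have to break. The step drawn here, read from left to right, is a loss of carbon dioxide from a dioxazolone to an isocyanate (the Lossen type).

What is the starting molecule? It is one neutral molecule built around a five-membered ring of C8, N7, O9, C2 and O6. C2 lies between the two ring oxygens, O9 and O6, and carries a carbonyl oxygen outside the ring. N7 is joined to O9 on one side and doubly bonded to C8 on the other. C8 closes the ring through O6 and carries the side chain through C1.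

What sits at C1? This saturated carbon bears one hydrogen, a methyl group, a phenyl ring with a methoxy group in the para position, and C8. It is a stereocentre.

Where does the ring come apart? N7-O9 breaks and C2-O6 breaks, and these two cuts divide the ring into two fragments. One holds C8, N7 and O6; the other holds C2 and O9, along with the carbonyl oxygen on C2.

What is new in the products? C1-C8 is lost and a new bond, C1-N7, takes its place, with hydrogen, methyl and the aryl group drawn in the same arrangement on C1. C8-O6 rises to a double bond, and C8 now bears only N7 and O6. O9-C2 also rises to a double bond, and C2 leaves as carbon dioxide. One molecule has become two.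

Gas phase, electronic energies, barriers from the reactant at its lowest located minimum; the geometries come from B3LYP-D3(BJ)/def2-SVP. This step's barrier reads 36.4 kcal/mol at B3LYP/def2-SVP and 35.9 kcal/mol at B3LYP-D3(BJ)/def2-SVP, a move by -0.5 kcal/mol. Its class, 132 steps computed alike, has a median of -0.3 kcal/mol for that change, with eight of ten from -0.5 kcal/mol to -0.1 kcal/mol: this step lies at the lower edge of that span. In eight of ten or more of these steps the class's median, added to the barrier at B3LYP/def2-SVP, gave the barrier at B3LYP-D3(BJ)/def2-SVP to within 0.2 kcal/mol: on a next step of the class computed alike allow for that much. For this step the sum is 36.1 kcal/mol and the barrier at B3LYP-D3(BJ)/def2-SVP 35.9 kcal/mol: 0.2 kcal/mol apart, within the allowance.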